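The reactant `[H]/N=[C:3]1\[O:2][CH2:8][C@@H:7]1N` is a four-membered ring made of O2, C3, C7 and C8. C3 carries an exocyclic imine nitrogen and sits between the ring oxygen O2 and C7. C7 carries an amino group. C8 is a plain methylene group bonded to O2. The products are `N[CH:7]=[CH2:8]` and `N=[C:3]=[O:2]`, so the ring has to split into two pieces of two ring atoms each. C7-C3 breaks and C8-O2 breaks. C7-C8 rises to a double bond, and O2-C3 rises to a double bond. The four reacting atoms are the ring itself.

What would one expect from the drawing alone? The forecaster reasoned that opening a small ring to two comfortable unsaturated products should keep the barrier below that of an ordinary bond cleavage. It also thought that breaking two bonds at once would demand considerable reorganisation. On the two breaking bonds, the forecaster argued that the amino group on C7 could feed its lone pair toward C7 as positive character builds there. It reasoned that C3 could hold negative charge between its oxygen and nitrogen neighbours. The forecaster concluded that C7-C3 should be the more stretched bond at the transition state, and that C8-O2 should be stretched by the smaller amount.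

The data set of Grambow, Pattanaik and Green gives the saddle point and the energies at B97-D3/def2-mSVP: enthalpies in the gas phase, each side as the set optimised it, the molecules of a side together as one complex. Ours, at B3LYP-D3(BJ)/def2-SVP on the set's geometries, are the bond orders (Wiberg, IAO basis), the IAO charges and any energy named at that level. The set checked that the motion of the imaginary mode fits the bonds that change, and it reports no path followed down from the saddle point.

How long are the two breaking bonds at the saddle point? The ring bonds to compare with are a C7-C3 distance of 1.53 Å in the reactant and a C8-O2 distance of 1.47 Å. The calculation gives lengths of 1.81 Å for C7-C3 and 2.13 Å for C8-O2 at the transition state. On the carbon-carbon bond: the forecast of 2.20 Å for C7-C3 is 0.39 Å longer than the calculated value. On the carbon-oxygen bond: the forecast of 1.90 Å for C8-O2 is 0.23 Å shorter than the calculated value.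

How far has each bond come? In bond order, C7-C3 has made 44% of its change in bond order, and C8-O2 has made 73% of its change in bond order. On the two breaking bonds side by side: the blind forecast that C7-C3 would be further along than C8-O2 at the transition state does not hold: at the transition state, C7-C3 is less advanced than C8-O2. Where does the charge sit? For the ring oxygen the calculation gives a charge of -0.38 e on O2 in the reactant and a charge of -0.52 e on O2 at the transition state. For the amino-bearing carbon it gives a charge of -0.04 e on C7 in the reactant and a charge of -0.08 e on C7 at the transition state. As to where the saddle point stands between the two sides, this is a central transition state.

Now the energies. The calculation gives a barrier of 42.0 kcal/mol above the reactant. On the height of the climb: the blind forecast of 33.0 kcal/mol for the barrier lies 9.0 kcal/mol under the calculated value. Comparing the two sides, the calculation gives a -21.9 kcal/mol reaction energy. For the back reaction, closing the ring again, it gives a reverse barrier of 64.0 kcal/mol above the products' complex.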